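`C[C@H:6]1[CH:9]=[C:7](c2cccc([N+](=O)[O-])c2)[CH2:1][C:4](=O)[O:5]1`

Start with what has to go: two bonds must break, C1-C4 and C6-O5. You have the step as drawn in front of you: `C[C@H:6]1[CH:9]=[C:7](c2cccc([N+](=O)[O-])c2)[CH2:1][C:4](=O)[O:5]1>>C/[CH:6]=[CH:9]/[C:7](c1cccc([N+](=O)[O-])c1)=[CH2:1].O=[C:4]=[O:5]`. As drawn, from left to right, this step is a retro-hetero-Diels-Alder loss of carbon dioxide from a 3,6-dihydro-2-pyranone to a diene.

Read the left side with me. What ring do you see? Six atoms, C1, C4, O5, C6, C9 and C7, so a six-membered ring. C4 carries the carbonyl oxygen and is joined to the ring oxygen O5. C6 carries the methyl group, C7 carries the nitrophenyl ring, and C7-C9 is the ring double bond. C1 is the methylene between C7 and C4.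

Now read the right side. Break C1-C4 and C6-O5 and the ring is open: C4 and O5 leave with the carbonyl oxygen as carbon dioxide, and the rest of the molecule is the diene. Count the drawn bonds in that diene: C1-C7 rises to a double bond, C9-C6 rises to a double bond, and C7-C9 drops to a single bond. In the carbon dioxide, O5-C4 rises to a double bond.

A note for the numbers to come: bond orders are Wiberg bond orders in the IAO basis and charges are IAO charges. Do C6-O5 and C1-C4 change together, or one after the other? Along the path C6-O5 changes before C1-C4. In figures, C6-O5 is half changed at 36% of the stretch of the path in which the bonds change, and C1-C4 is half changed at 65% of that stretch.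

Let us walk the path from the reactant end. The level is B3LYP-D3(BJ)/def2-SVP in the gas phase and the energies are given in electronic energy, unless something else is named; a barrier is counted from the minimum at the reactant end of the path. Take C6-O5 and C1-C4 at this stop: 25% into the stretch of the path in which the bonds change, the electronic energy at B3LYP-D3(BJ)/def2-SVP in the gas phase stands at 25.6 kcal/mol above the minimum at the reactant end of the path; C1-C4 is 1.56 Å long (bond order 0.89), C6-O5 is 1.91 Å long (0.60).

Where does the transition state lie? The transition state lies at 52% of the stretch of the path in which the bonds change. How would you call that position? Judged by how far the bond changes have come, the transition state is central. And at that point, which of C6-O5 and C1-C4 has come further? At the transition state, C6-O5 is further along than C1-C4.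

How high do you have to go to reach it? The calculation finds a 32.0 kcal/mol barrier in electronic energy above the minimum at the reactant end of the path at B3LYP-D3(BJ)/def2-SVP in the gas phase. Right beside it stands a 37.9 kcal/mol barrier in electronic energy above the minimum at the reactant end of the path at ωB97M-V/def2-TZVP//B3LYP-D3(BJ)/def2-SVP in the gas phase. The path has a single stage.

Go on along the path and take C1-C4 and C6-O5 again: 96% into the stretch of the path in which the bonds change, the electronic energy at B3LYP-D3(BJ)/def2-SVP in the gas phase stands at 16.2 kcal/mol above the minimum at the reactant end of the path; C1-C4 is 2.33 Å long (bond order 0.10), C6-O5 is 2.53 Å long (0.02). The point at 96% of that stretch is not the path's end: its energy stands 15.9 kcal/mol above the minimum at the product end of the path. The step comes with a reaction energy of 0.3 kcal/mol in electronic energy between the minima at the two ends of the path at B3LYP-D3(BJ)/def2-SVP in the gas phase.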